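`[H]/[N:8]=[CH:5]\C(=C)C.C[O:1][CH3:3]`

The bonds to be made and broken, C3-N8, O1-C5, C3-O1 and C5-N8, all stand in the labelled reaction `[H]/[N:8]=[CH:5]\C(=C)C.C[O:1][CH3:3]>>C=C(C)[CH:5]([NH:8][CH3:3])[O:1]C`. A carbon-nitrogen bond forms, a carbon-oxygen bond forms, a carbon-oxygen bond breaks and a carbon-nitrogen double bond becomes a single bond: this pattern the step shares with the other members of its class, steps that start from two molecules, all from a public data set, all recomputed alike. In the steps of one class the same bonds change and the same ones share an atom; the members have at most 10 non-hydrogen atoms.

One molecule is an imine. N8 carries one hydrogen and a double bond to C5, and C5 carries a hydrogen and an isopropenyl group: a carbon holding a methyl group and a methylene end. The other molecule is dimethyl ether, with O1 between two methyl groups, one of them the methyl carbon C3. The ether is split at one of its two carbon-oxygen bonds: C3-O1 breaks. C3 goes to the imine nitrogen, where C3-N8 forms, and O1, with its remaining methyl group, goes to the imine carbon, where O1-C5 forms. C5-N8 drops to a single bond. At the saddle point the reacting atoms form a ring of four atoms, running C3, N8, C5, O1 and back to C3. What is new in the product is a methoxy group and an amino nitrogen on one carbon: C5 now bears O1 and N8 along with its hydrogen and the isopropenyl group, and N8 bears C3, C5 and its hydrogen.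

On geometries from B3LYP-D3(BJ)/def2-SVP throughout: electronic energies in the gas phase, with barriers from the separated molecules. The barrier of this step: 77.3 kcal/mol at B3LYP/def2-SVP; 71.6 kcal/mol at B3LYP-D3(BJ)/def2-SVP; the move, -5.7 kcal/mol. That move has a median of -5.7 kcal/mol in its class (70 steps computed alike) and runs from -7.2 kcal/mol to -4.4 kcal/mol in eight of ten: this step lies inside that span. Take the barrier at B3LYP/def2-SVP of a next step computed alike and add the median of its class; the barrier at B3LYP-D3(BJ)/def2-SVP should lie within 1.5 kcal/mol of that: in the class itself that held for eight of ten or more of the steps. This step itself: 77.3 kcal/mol at B3LYP/def2-SVP against 71.6 kcal/mol at B3LYP-D3(BJ)/def2-SVP, 5.7 kcal/mol apart; with the median added 71.6 kcal/mol, 0.0 kcal/mol apart: within the allowance. The 70 steps counted include this step.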